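Which bonds have to be made and broken in `[CH2:3]=[O+:1][O-:7].CC(=O)/[CH:4]=[CH:5]/Cl>>CC(=O)[C@H:4]1[O:7][O:1][CH2:3][C@@H:5]1Cl`? Two bonds form, C3-C5 and O7-C4. No bond is drawn as breaking. C3-O1 drops to a single bond, and C5-C4 drops to a single bond.

What does each partner bring to these changes? The three-atom partner `[CH2:3]=[O+:1][O-:7]` has a methylene end, C3, joined by a double bond to the central oxygen O1. O1 carries a formal positive charge. The terminal oxygen O7 is joined to O1 by a single bond and carries a formal negative charge. The second partner `CC(=O)/[CH:4]=[CH:5]/Cl` brings its double bond between C4 and C5. C4 bears the acetyl group and C5 bears the chlorine, and each of these two carbons also carries one hydrogen.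

Which end meets which carbon? The labels settle this. The methylene carbon C3 joins C5, the carbon with the chlorine. The terminal oxygen O7 joins C4, the carbon with the acetyl group. Both ends of the three-atom partner attach to the two ends of one double bond, so a ring closes.

What does the product look like? The product `CC(=O)[C@H:4]1[O:7][O:1][CH2:3][C@@H:5]1Cl` is a five-membered ring, and its atoms run C3, O1, O7, C4, C5 and back to C3. The two oxygens stay joined to each other by a single bond and now sit side by side in the ring. The formal charges on O1 and O7 are gone, so the product is drawn as a neutral molecule. C3 is a methylene group between O1 and C5. C4 and C5 are stereocentres. The acetyl group stays on C4, the chlorine stays on C5, and the carbonyl of the acetyl group takes no part in the bond changes.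

What shape does the passage between these structures take? The transition state of this step is exo, with the carbonyl of the acetyl group s-cis to the reacting C4-C5 double bond.

How high is that transition state?

Each number in a solvent rests on single points at the gas-phase geometries, in electronic energy at B3LYP-D3(BJ)/def2-SVP, and is set against the gas phase; the barrier is counted from the complex of the two partners; up to 0.5 kcal/mol counts as about the same.

The calculation gives this step a barrier of 1.8 kcal/mol in the gas phase.

In the conductor-like model acetonitrile raises the barrier by 0.6 kcal/mol and toluene raises it by 0.3 kcal/mol: the second counts as about the same as in the gas phase.

In SMD acetonitrile raises the barrier by 0.1 kcal/mol and toluene lowers it by 0.2 kcal/mol: both count as about the same as in the gas phase.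

The conductor-like model and SMD lie within 0.5 kcal/mol of each other in the barrier, for each solvent.

By charge is meant the IAO charge.

The labelled atoms are C3, O1 and O7 of the three-atom partner and C4 and C5 of the double bond, and at them C3-C5 and O7-C4 form while C3-O1 and C5-C4 drop to single bonds.

Signs aside, the labelled atoms bear about as much charge at the transition state as at the reactant end of the path.

Take 100 steps computed alike whose labelled atoms bear about as much charge, signs aside, at the transition state: acetonitrile in the conductor-like model lowers the barrier in 51 of them, leaves it about the same in 33 and raises it in 16; this step is among the 16 with the higher barrier; in SMD acetonitrile leaves this step's barrier about the same.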